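`CO[C:6]([O:8][C@@H:7](C1CC1)[CH:5]=[CH2:4])=[CH2:1]`

Note to self: one change only. The group on C7 is a cyclopropyl ring in `C=C[C@@H](OC(=C)OC)C1CC1` and a trifluoromethoxy group in `C=C[C@H](OC(=C)OC)OC(F)(F)F`, and every other atom stays put.

Reading the cyclopropyl case off the drawing, `CO[C:6]([O:8][C@@H:7](C1CC1)[CH:5]=[CH2:4])=[CH2:1]>>CO[C:6](=[O:8])[CH2:1][CH2:4]/[CH:5]=[CH:7]/C1CC1`: C1, the methylene end on C6, reaches over to C4, the terminal carbon of the alkene. C1-C4 forms and O8-C7 breaks. C6-O8 rises to a double bond, and C7-C5 rises to a double bond as well, while C1-C6 and C5-C4 each drop to a single bond. The varied group sits directly on C7, an atom that loses its bond to O8. C4, where the new bond closes, lies two bonds from C7 through C5.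

What does swapping the group do to the barrier? What becomes of O8-C7, with the group right on its carbon? And of C1-C4, at the other side of the ring?

For the energies, barriers are counted from the reactant at its lowest located minimum; unless something else is named they are given in electronic energy, in the gas phase, at ωB97M-V/def2-TZVP//B3LYP-D3(BJ)/def2-SVP. From the cyclopropyl member to the trifluoromethoxy member the barrier in electronic energy above the reactant at its lowest located minimum at ωB97M-V/def2-TZVP//B3LYP-D3(BJ)/def2-SVP in the gas phase goes up by 3.4 kcal/mol, from 24.9 kcal/mol to 28.3 kcal/mol.

Now the transition states. Each member's reacting atoms form a ring of six atoms there, a boat. For the bonds, the bond orders are of Wiberg's kind, in the IAO basis, at B3LYP-D3(BJ)/def2-SVP.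

Start with O8-C7, the bond on the carbon that carries the group. The optimised structures have 2.68 Å for C1-C4 and 1.90 Å for O8-C7 at the transition state of the cyclopropyl member, and 2.57 Å for C1-C4 and 1.88 Å for O8-C7 at the transition state of the trifluoromethoxy member. Across the pair, the two members are about the same in the O8-C7 distance and the mean share of their change in bond order that the two forming and breaking bonds have made, all at the transition state.

Which of the two bonds has come further in each member? At the transition state of the cyclopropyl member, O8-C7 is further along than C1-C4, and O8-C7 is further along than C1-C4 at the transition state of the trifluoromethoxy member.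

Then C1-C4, the new bond: here C1-C4 at the transition state of the trifluoromethoxy member, 2.57 Å, is shorter than that bond at the transition state of the cyclopropyl member, 2.68 Å.

How evenly do the two bonds change? The synchronicity at the transition state of the trifluoromethoxy member, 0.59, is larger than that at the transition state of the cyclopropyl member, 0.53. On the place of the saddle point along the path, the transition state is early in both members.

Both products carry the ester group at one end and the varied group on the new double bond at the other: `COC(=O)CC/C=C/C1CC1` and `COC(=O)CC/C=C/OC(F)(F)F`. As for where the step ends, the reaction energy in electronic energy between the separate, relaxed molecules of the two sides at ωB97M-V/def2-TZVP//B3LYP-D3(BJ)/def2-SVP in the gas phase for the cyclopropyl member, -36.8 kcal/mol, is lower than that for the trifluoromethoxy member, -33.0 kcal/mol.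

Does the barrier go with the C1-C4 distance at the transition state?

In this pair the lower barrier in electronic energy above the reactant at its lowest located minimum at ωB97M-V/def2-TZVP//B3LYP-D3(BJ)/def2-SVP in the gas phase goes with the longer C1-C4 distance at the transition state.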